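`CC[C:2](C)=[N+:3]=[N-:9].O=C(C(F)(F)F)[CH:4]=[CH2:6]`

Two bonds have to be made in this step: C2-C4 forms and N9-C6 forms. No bond is lost outright. The partners are `CC[C:2](C)=[N+:3]=[N-:9]`, in which C2, N3 and N9 stand in a row, and `O=C(C(F)(F)F)[CH:4]=[CH2:6]`, in which C4 carries the trifluoroacetyl group and C6 is the methylene end. In the product `CC[C@@:2]1(C)[N:3]=[N:9][CH2:6][C@@H:4]1C(=O)C(F)(F)F` a ring of five atoms is drawn, with C2 bearing a methyl and an ethyl group. The C2-N3 bond drops to a single bond, and C4-C6 drops to a single bond as well. At the saddle point the reacting atoms form a ring of five atoms, with the trifluoroacetyl carbonyl group s-cis to the reacting C4-C6 double bond.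

How high is the barrier of this single saddle point, and how does the answer depend on the kind of energy in which it is quoted? A convention has to be fixed at this point: energies are given in electronic energy at ωB97M-V/def2-TZVP//B3LYP-D3(BJ)/def2-SVP in the gas phase, unless something else is named, and a barrier is counted from the separated molecules. On that footing the calculation finds a barrier in electronic energy above the separated molecules at ωB97M-V/def2-TZVP//B3LYP-D3(BJ)/def2-SVP in the gas phase that comes to 3.0 kcal/mol.

Zero-point energy is the vibrational energy that a molecule keeps even in its ground vibrational state. With it included, going from electronic energy to electronic energy with zero-point energy at B3LYP-D3(BJ)/def2-SVP in the gas phase raises the barrier, counted from the separated molecules, by 1.9 kcal/mol. The computed value is then a barrier in electronic energy with zero-point energy above the separated molecules at ωB97M-V/def2-TZVP//B3LYP-D3(BJ)/def2-SVP in the gas phase that comes to 4.9 kcal/mol. For the thermal correction that comes next, going from electronic energy to enthalpy at B3LYP-D3(BJ)/def2-SVP in the gas phase moves the barrier, counted from the separated molecules, by 1.0 kcal/mol, which counts as about the same. As for the step to free energy, going from electronic energy to free energy (harmonic, 1 atm) at B3LYP-D3(BJ)/def2-SVP in the gas phase raises the barrier, counted from the separated molecules, by 16.1 kcal/mol. The same saddle point is then quoted with a barrier in free energy (harmonic, 1 atm) above the separated molecules at ωB97M-V/def2-TZVP//B3LYP-D3(BJ)/def2-SVP in the gas phase that comes to 19.1 kcal/mol.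

What does the treatment of the low modes change? With that treatment the result is a barrier in free energy (low modes after Grimme, 1 atm) above the separated molecules at ωB97M-V/def2-TZVP//B3LYP-D3(BJ)/def2-SVP in the gas phase that comes to 19.3 kcal/mol. What remains is the standard state, and there the calculation yields a barrier in free energy (low modes after Grimme, 1 M) above the separated molecules at ωB97M-V/def2-TZVP//B3LYP-D3(BJ)/def2-SVP in the gas phase that comes to 17.4 kcal/mol.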